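Question: in the reaction `c1ccc([C:2]#[N+:3][CH2-:1])cc1.CCOC[C:7]#[CH:8]>>CCOC[C:7]1=[CH:8][C:2](c2ccccc2)=[N:3][CH2:1]1`, which bonds change between which atoms, and what barrier does the step have?

In the molecule `c1ccc([C:2]#[N+:3][CH2-:1])cc1`, a phenyl ring sits on C2, and a triple bond joins C2 to N3. N3 carries a formal positive charge. A single bond joins N3 to C1, a methylene end with two hydrogens and a formal negative charge. The other molecule, `CCOC[C:7]#[CH:8]`, is a terminal alkyne. An ethoxymethyl group sits on C7, a hydrogen sits on C8, and a triple bond joins these two carbons. The step drawn here, read from left to right, is a 1,3-dipolar cycloaddition of a nitrile ylide to an alkyne.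

The reacting atoms of the ylide are C2, N3 and C1, three atoms in a row with C2 and C1 as the two ends. The reacting atoms of the alkyne are C7 and C8. Two bonds form. C2-C8 forms between the phenyl-bearing end of the ylide and the alkyne carbon that bears the hydrogen. C1-C7 forms between the methylene end and the alkyne carbon that bears the ethoxymethyl group. C8-C7 drops to a double bond. The carbon-nitrogen triple bond of the ylide is drawn as a double bond in the product. Every atom of both molecules stays in the product, and the two formal charges of the ylide are gone.

The product `CCOC[C:7]1=[CH:8][C:2](c2ccccc2)=[N:3][CH2:1]1` holds a new five-membered ring of C1, N3, C2, C8 and C7. In it C2 bears the phenyl ring, C8 its hydrogen, C7 the ethoxymethyl group and C1 its two hydrogens.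

Both barriers count from the separated molecules, at B3LYP-D3(BJ)/def2-SVP, with geometries and harmonic frequencies of that level, as ideal gases at 298.15 K and 1 atm each; in this class two molecules meet at the saddle point. From electronic to Gibbs free energy a barrier adds three changes: zero-point energy, thermal enthalpy, and entropy times minus the temperature. This reaction's barrier: 5.1 kcal/mol in electronic energy, 17.4 kcal/mol in free energy; the correction is +12.3 kcal/mol. The entropy term alone comes to +11.7 kcal/mol: at the saddle point two molecules move as one unit, and free motion has turned into vibration. Four in five of 31 counted reactions of the class show a correction from +11.3 kcal/mol to +13.9 kcal/mol, median +12.4 kcal/mol; here it lies inside that range. Adding 12.4 kcal/mol to the electronic barrier of each of these reactions gave the one in free energy to within 1.5 kcal/mol in at least four cases in five: the margin to keep. Here: 17.5 kcal/mol by the sum, 17.4 kcal/mol by the calculation: 0.1 kcal/mol apart, inside the margin.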